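How high is the barrier when this amide turns about its carbon-nitrogen bond? We put the drawing on the board and read it atom by atom. `O=C(Nc1ccc(F)cc1)c1n[nH][cH:1][c:4]1[NH:2][C:6](CO)=[O:3]` A pyrazole ring carries a carboxamide with a fluorophenyl group on its nitrogen, and next door, at C4, sits N2. From N2 we follow H2 and then C6, the carbonyl carbon that holds O3 and a hydroxymethyl arm. The moving part is C6-N2. No bond forms or breaks: this is a rotation about the bond from carbon to nitrogen in an N-aryl amide. We picture O3 and the arm swinging round C6-N2 while the ring serves as our frame. The side of O3 is held by C4 at the start and by H2 at the end. The source of the geometries and energies is OrbMol v2 (a neural network potential). Before we open the output, we listen to the blind forecast.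

The forecaster took the start for the ordinary amide arrangement, with the pyrazole ring on the O3 side and H2 reaching toward the neighbouring carboxamide oxygen, and judged this form well stabilised and flat. It reasoned that at the end the ring would be pushed against the hydroxymethyl arm and must twist, that the contact between O3 and the hydrogen on C1 would be lost, and, mistakenly, that H2 would suffer dipole repulsion from O3, when in fact their opposite partial charges attract. It allowed that the hydrogen bond to the neighbouring carbonyl might partly survive, and it settled on a moderate penalty for the end. For the saddle point it thought that the resonance between N2 and the carbonyl must be broken, and that an aryl group on nitrogen, already competing for that lone pair, would cheapen this step relative to simple alkyl amides. It then added something back for the electron-withdrawing hydroxymethyl arm and for the lost stabilising contacts. Finally it pictured C6-N2 losing its partial double-bond character while N2 pyramidalised, and it foresaw a clear stretch of the axis.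

Now we open the calculation and write the energies on the board first. Barriers start from the starting form, as gas-phase electronic energy. The calculation yields a climb of 20.4 kcal/mol to the saddle point. The barrier is that of a single starting conformer. For the barrier the guess came to 17.0 kcal/mol, 3.4 kcal/mol too low. The step ends 5.9 kcal/mol above its start, and that leaves a barrier of 14.5 kcal/mol for the way back. On the end minus the start the forecaster offered 6.0 kcal/mol, which is 0.1 kcal/mol too high.

We take the verdict on each number as it comes, forecast beside calculation. At the saddle point C6-N2 reads 1.43 Å; it is 1.35 Å at the start and 1.36 Å at the end. On the axis at the transition state the forecaster said 1.44 Å, which is 0.01 Å too long. We sketch the view down C6-N2 and mark each atom as it passes. The torsion O3-C6-N2-H2 is about 180° at the start, 61° in the transition state and about 5° at the end. The dihedral angle O3-C6-N2-C4 reads -65° at the transition state, against about 0° at the start and about 180° at the end. At the transition state C4 and H2 straddle the carbonyl plane and lean toward O3. We look at N2 itself. The sum of the three bond angles at N2 is 360° at the start, about 335° at the saddle and 360° at the end. The carbonyl gets its own line on the board. C6-O3 goes from 1.22 Å at the start to 1.20 Å in the transition structure and to 1.22 Å at the end. We step out to the ring side. N2-C4 turns as well on the way: at the start the departure from flat about N2-C4 is about 0°, at the transition state about 40°, at the end about 10°. We finish with the limits of what sits on the board. Only one of the two ways over the top was computed. We also note where the energies come from. The potential approximates ωB97M-V in def2-TZVPD.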